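On seeing `CN(C)C(=O)[C:2]#[N+:6][S-:4].CS[CH:7]=[CH2:9]>>CS[C@H:7]1[S:4][N:6]=[C:2](C(=O)N(C)C)[CH2:9]1`, the forecaster reasoned that the substituents would set the electronic bias of the step. As drawn, from left to right, this step is a 1,3-dipolar cycloaddition of a nitrile sulfide to an alkene. Partner A is `CN(C)C(=O)[C:2]#[N+:6][S-:4]`, which bears C2, S4 and N6, and partner B is `[CH2:9]=[CH:7]SC`, which bears C7 and C9. In partner A the atoms are joined in the order C2, N6, S4. C2 carries the dimethylamide group and is drawn triply bonded to N6. N6 carries a formal positive charge and S4 a formal negative charge. In partner B, C7 carries the methylthio group and C9 is the methylene end of the double bond. The sulfur of that methylthio group takes no part in the new bonds. C2-C9 forms, and S4-C7 forms. C9-C7 drops to a single bond. C2-N6 is drawn triple on the left and double on the right. The product `CS[C@@H:7]1[CH2:9][C:2](C(=O)N(C)C)=[N:6][S:4]1` holds a five-membered ring. Read around that ring, the atoms run S4, N6, C2, C9, C7. The dimethylamide group stays on C2, and the methylthio group stays on C7, next to the ring sulfur.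

The forecaster reasoned that the dimethylamide group on C2 would withdraw electron density and make the dipole electron-poor at carbon. The methylthio group on C7 was thought to donate into the alkene and to concentrate nucleophilic character on C9. The forecaster concluded that the alkene would act as the donor toward the dipole, and that C9 and C2 would make the most advanced contact. The forecaster argued that the sulfur end would be softer and that sulfur-carbon bonds would be long, so S4-C7 should stay at a greater distance at the transition state. The forecaster judged the dipole to be reactive and weakly bound, and it reasoned that the match of the two partners would lower the barrier further. The forecaster reasoned that a strongly exothermic step with a low barrier should have an early transition state. Both new bonds should then be stretched there, and S4-C7 should be the longer of the two.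

Now the computed structures and energies. What follows is electronic energy at ωB97M-V/def2-TZVP on geometries from B3LYP-D3(BJ)/def2-SVP in the gas phase wherever nothing else is named, with each barrier counted from the separated molecules. The frontier orbitals of the separate molecules come next. Partner B offers the HOMO of partner B at -5.8 eV at B3LYP-D3(BJ)/def2-SVP, and partner A offers the LUMO of partner A at -1.9 eV at B3LYP-D3(BJ)/def2-SVP. The reverse pairing brings the HOMO of partner A at -6.2 eV at B3LYP-D3(BJ)/def2-SVP and the LUMO of partner B at 0.1 eV at B3LYP-D3(BJ)/def2-SVP. The gap from the HOMO of partner B to the LUMO of partner A at B3LYP-D3(BJ)/def2-SVP, 3.9 eV, is smaller than the gap from the HOMO of partner A to the LUMO of partner B at B3LYP-D3(BJ)/def2-SVP, 6.3 eV.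

How much energy does the ring closure release overall? From one side of the equation to the other, the calculation assigns the step a -56.6 kcal/mol reaction energy in electronic energy between the separate, relaxed molecules of the two sides at ωB97M-V/def2-TZVP//B3LYP-D3(BJ)/def2-SVP in the gas phase. Between those two ends, the path runs in one stage. How high is the climb to the saddle point? The barrier in electronic energy above the separated molecules in the gas phase, always with the saddle point and the minima on both sides as optimised at B3LYP-D3(BJ)/def2-SVP, comes to 3.8 kcal/mol at ωB97X-D/def2-SVP, 6.4 kcal/mol at ωB97X-D/def2-TZVP and 4.9 kcal/mol at ωB97M-V/def2-TZVP. The blind forecast of 10.5 kcal/mol for the barrier in electronic energy above the separated molecules at ωB97M-V/def2-TZVP//B3LYP-D3(BJ)/def2-SVP in the gas phase came out 5.6 kcal/mol too high.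

The cost of bending each molecule into its saddle-point shape comes next. The electronic distortion energy of partner B at B3LYP-D3(BJ)/def2-SVP in the gas phase, 4.5 kcal/mol, is smaller than that of partner A, 14.5 kcal/mol. Opposite this cost stands an electronic interaction energy of -19.1 kcal/mol between the two distorted partners at the transition state at B3LYP-D3(BJ)/def2-SVP in the gas phase.

Then the geometry of the saddle point, where the two new contacts can be read directly. The optimised structure has C2-C9 measuring 2.11 Å at the transition state. The forecast of 2.20 Å for C2-C9 came out 0.09 Å too long, which counts as a hit. The contact at the sulfur end shows S4-C7 measuring 3.00 Å. The forecast of 2.60 Å for S4-C7 came out 0.40 Å too short. The ring of the product carries C2-C9 measuring 1.52 Å at the product end of the path and S4-C7 measuring 1.86 Å.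

Bond orders give a second view of the same structure. Bond orders are Wiberg bond orders in the IAO basis and charges are IAO charges, at B3LYP-D3(BJ)/def2-SVP. The saddle point carries C2-C9 with a bond order of 0.35 at the transition state and S4-C7 with a bond order of 0.21. The old multiple bonds of the partners stand at C2-N6 with a bond order of 2.15 and C9-C7 with a bond order of 1.57. C2-C9 has covered 35% of the way to its product bond order, and S4-C7 has covered 22% of the way to its product bond order. On average the two forming bonds stand at 28% of their change in bond order. For the position of the saddle point along the path, the blind forecast that the transition state would be early holds: this is an early transition state.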